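Start with what you can read off the drawing: `CCS[C@H]1C[C@@H:2]2[CH:5]=[C:6](C(=O)OC)[C@H:9]1[O:8][C:4]2=O>>CCS[C@H]1C[CH:2]=[CH:5][C:6](C(=O)OC)=[CH:9]1.O=[C:4]=[O:8]`. On the left, the bridgehead C9 carries the ring oxygen O8, and its neighbour C6 carries the ester group. On its other side, C9 is bonded to the ring carbon that bears the ethylthio group. The other bridgehead, C2, carries the carbonyl carbon C4, and C2 is also bonded to C5, which shares the ring double bond with C6. So O8 and C4 make up the lactone bridge between C9 and C2. Which bonds have to change? C2-C4 and C9-O8 break. C5-C6 drops to a single bond, C2-C5 and C6-C9 rise to double bonds, and O8-C4 rises to a double bond in the carbon dioxide that leaves.

As drawn, from left to right, this step is a retro-Diels-Alder loss of carbon dioxide from the bicyclic adduct of a 2-pyrone and an alkene.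

What would you forecast from the structures alone? The forecaster reasoned that no intermediate was needed, so that one saddle should carry the path in a single concerted stage. The forecaster expected the two breaking bonds to differ. It reasoned that the polar C9-O8 would stretch first, with the developing diene delocalizing the partial positive character at C9. The oxygen O8 should take on carboxylate-like character as that bond lengthens. C2-C4 was expected to lag as a stiffer bond with no stabilizing substituent on C2. The transition state should sit roughly midway between the reactant and product geometries. For the height of the barrier, the forecaster reasoned that two sigma bonds would have to break before any gain from carbon dioxide and the conjugated diene, and that the ester group would help slightly.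

Now walk the path with me. Energies are given in electronic energy at B3LYP-D3(BJ)/def2-SVP in the gas phase, unless something else is named, and a barrier is counted from the minimum at the reactant end of the path. By bond order is meant the Wiberg bond order in the IAO basis. Fix your eye on C2-C4 and C9-O8: at 1% of the stretch of the path in which the bonds change the electronic energy at B3LYP-D3(BJ)/def2-SVP in the gas phase is 8.0 kcal/mol above the minimum at the reactant end of the path, with C2-C4 at 1.54 Å (bond order 0.91), C9-O8 at 1.59 Å (0.83).

Where does the transition state lie? The transition state lies at 52% of the stretch of the path in which the bonds change. The blind forecast that the transition state would be central holds: the two breaking bonds have made 55% of their change in bond order at the transition state, on average: by that measure (under 40% early, over 60% late) it is central; where it lies on the way, in per cent of the stretch, is another measure.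

Do C9-O8 and C2-C4 change together or one after the other? The blind forecast that C9-O8 would change before C2-C4 along the path holds: along the path C9-O8 changes before C2-C4. C9-O8 is half changed at 40% of the stretch of the path in which the bonds change, and C2-C4 is half changed at 57% of that stretch. On the shape of the path, the blind forecast that the path would run in one stage holds: the path runs in one stage.

How high is the saddle? The calculation gives a barrier of 38.9 kcal/mol in electronic energy above the minimum at the reactant end of the path at ωB97M-V/def2-TZVP//B3LYP-D3(BJ)/def2-SVP in the gas phase. The path's own profile has a barrier of 31.9 kcal/mol in electronic energy above the minimum at the reactant end of the path at B3LYP-D3(BJ)/def2-SVP in the gas phase. The blind forecast of 32.0 kcal/mol for the barrier in electronic energy above the minimum at the reactant end of the path at B3LYP-D3(BJ)/def2-SVP in the gas phase lies 0.1 kcal/mol over the calculated value and counts as a hit.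

Turn again to C2-C4 and C9-O8: at 77% of the stretch of the path in which the bonds change the electronic energy at B3LYP-D3(BJ)/def2-SVP in the gas phase is 22.5 kcal/mol above the minimum at the reactant end of the path, with C2-C4 at 2.14 Å (bond order 0.21), C9-O8 at 2.30 Å (0.08).

The point at 77% of that stretch is not the path's end: its energy stands 34.3 kcal/mol above the minimum at the product end of the path. The whole step comes with a reaction energy in electronic energy between the minima at the two ends of the path at B3LYP-D3(BJ)/def2-SVP in the gas phase that comes to -11.8 kcal/mol.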